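Here is the step on our board, and we read it slowly: `C[S:4]C.C1CCC([CH2:5][Cl:1])C1>>C[S+:4](C)[CH2:5]C1CCCC1.[Cl-:1]`. On seeing these structures the forecaster pictured S4 coming in on C5 from the side opposite Cl1. The step drawn here, read from left to right, is a bimolecular alkylation of a sulfide by an alkyl halide to a sulfonium salt. Partner A is `C[S:4]C`, which bears S4, and partner B is `[Cl:1][CH2:5]C1CCCC1`, which bears Cl1 and C5.

Let us read what is drawn before we go on. S4 carries two methyl groups. C5 is a methylene carbon that bears Cl1 and is joined to a ring carbon. The ring of partner B has five carbons. On the left both molecules are neutral. On the right S4 carries a formal positive charge and Cl1 stands alone as an anion. S4-C5 forms and C5-Cl1 breaks in the same step.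

Now we follow the thinking on the height of the climb. The forecaster reasoned that the ring would matter, since the branch next to C5 would get in the way of the incoming sulfur without blocking it. The forecaster judged that this branch should push the barrier up somewhat. It argued that the sulfide would be a moderately weak nucleophile, and it expected a further push upward from that. The forecaster concluded that the barrier would lie in the range it associated with a sulfide and a primary chloride, raised by these two effects.

Then come the two changing bonds. The forecaster reasoned that chloride would be a fair leaving group and no excellent one. It reasoned that C5-Cl1 would have to stretch considerably before sulfur was well bonded. It expected S4-C5 to be still long at the transition state, since S4 would be only partly bonded. The forecaster judged that bond-breaking would be well advanced at that point. It concluded that the transition state would be central.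

Now we turn to the calculation, and we begin with the orbitals of the two molecules. On the filled side of our diagram we write the HOMO of partner A at -6.3 eV at B3LYP-D3(BJ)/ma-def2-SVP (with p functions on hydrogen) and the HOMO of partner B at -8.2 eV at B3LYP-D3(BJ)/ma-def2-SVP (with p functions on hydrogen). The empty side carries the LUMO of partner A at 0.4 eV at B3LYP-D3(BJ)/ma-def2-SVP (with p functions on hydrogen) and the LUMO of partner B at 0.1 eV at B3LYP-D3(BJ)/ma-def2-SVP (with p functions on hydrogen). The gap from the HOMO of partner A to the LUMO of partner B at B3LYP-D3(BJ)/ma-def2-SVP (with p functions on hydrogen), 6.4 eV, is smaller than the gap from the HOMO of partner B to the LUMO of partner A at B3LYP-D3(BJ)/ma-def2-SVP (with p functions on hydrogen), 8.6 eV.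

We walk on to the saddle point. The optimised structure there carries a single imaginary frequency of 345i cm-1, and the path runs in one stage. We look at how the motion divides. Of the stretching of the two forming and breaking bonds in the imaginary mode, S4-C5 makes up 48%. Of the stretching of the two forming and breaking bonds in the imaginary mode, C5-Cl1 makes up 52%.

Lengths are the next thing we can put up. For the carbon-chlorine bond the path offers C5-Cl1 measuring 1.84 Å at the reactant end of the path. Next on the board we put C5-Cl1 measuring 2.40 Å at the transition state. The forecast of 2.35 Å for C5-Cl1 was 0.05 Å too short, which counts as a hit.

Now S4-C5, the new bond. The calculation places S4-C5 measuring 1.84 Å at the product end of the path. Beside it we write S4-C5 measuring 2.61 Å at the transition state. The forecast of 2.40 Å for S4-C5 was 0.21 Å too short.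

How far have the two bonds come? We fix our terms for that question: bond orders are Wiberg bond orders in the IAO basis and charges are IAO charges, at B3LYP-D3(BJ)/ma-def2-SVP (with p functions on hydrogen). The optimised structure has an S4-C5 bond order of 0.31 at the transition state and a C5-Cl1 bond order of 0.45. S4-C5 has made 32% of its change in bond order, and C5-Cl1 has made 53% of its change in bond order. On average the two forming and breaking bonds stand at 43% of their change in bond order. The blind forecast that the transition state would be central holds: the transition state is central.

That leaves the energy axis, and we fix our terms for it as well. Energies are given in electronic energy at ωB97M-V/def2-TZVP//B3LYP-D3(BJ)/ma-def2-SVP (with p functions on hydrogen) in a conductor-like polarizable continuum model of acetonitrile, unless something else is named, and a barrier is counted from the complex of the two partners; the geometries were optimised in that medium too. For the whole step we write down a reaction energy of -4.1 kcal/mol in electronic energy between the minima at the two ends of the path at ωB97M-V/def2-TZVP//B3LYP-D3(BJ)/ma-def2-SVP (with p functions on hydrogen) in a conductor-like polarizable continuum model of acetonitrile.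

How much does the medium do to the climb? Going from the gas phase to a conductor-like polarizable continuum model of acetonitrile at B3LYP-D3(BJ)/ma-def2-SVP (with p functions on hydrogen), both on the geometries optimised in a conductor-like polarizable continuum model of acetonitrile, in electronic energy, lowers the barrier, counted from the complex of the two partners, by 10.3 kcal/mol. Two further media go on the board. Going from the gas phase to a conductor-like polarizable continuum model of dichloromethane at B3LYP-D3(BJ)/ma-def2-SVP (with p functions on hydrogen), both on the geometries optimised in a conductor-like polarizable continuum model of acetonitrile, in electronic energy, lowers the barrier, counted from the complex of the two partners, by 9.1 kcal/mol. Going from the gas phase to a conductor-like polarizable continuum model of water at B3LYP-D3(BJ)/ma-def2-SVP (with p functions on hydrogen), both on the geometries optimised in a conductor-like polarizable continuum model of acetonitrile, in electronic energy, lowers the barrier, counted from the complex of the two partners, by 10.5 kcal/mol.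

Finally we ask the calculation how high the climb is, one method after another. The barrier in electronic energy above the complex of the two partners in a conductor-like polarizable continuum model of acetonitrile, always with the saddle point and the minima on both sides as optimised at B3LYP-D3(BJ)/ma-def2-SVP (with p functions on hydrogen), comes to 17.4 kcal/mol at B3LYP-D3(BJ)/ma-def2-SVP (with p functions on hydrogen), 19.5 kcal/mol at B3LYP-D3(BJ)/def2-TZVP, 25.8 kcal/mol at M06-2X/def2-TZVP, 26.2 kcal/mol at ωB97X-D/def2-TZVP and 25.4 kcal/mol at ωB97M-V/def2-TZVP. The blind forecast of 26.0 kcal/mol for the barrier in electronic energy above the complex of the two partners at ωB97M-V/def2-TZVP//B3LYP-D3(BJ)/ma-def2-SVP (with p functions on hydrogen) in a conductor-like polarizable continuum model of acetonitrile was 0.6 kcal/mol too high, which counts as a hit.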